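In `O=[C:4]=[CH:3]Cl`, C3 carries a chlorine and a hydrogen and is doubly bonded to C4, which also holds a doubly bonded oxygen. In `COC(=O)[CH:2]=[O:6]`, C2 carries a hydrogen and the ester group and is doubly bonded to O6. The step as drawn is `O=[C:4]=[CH:3]Cl.COC(=O)[CH:2]=[O:6]>>COC(=O)[C@@H:2]1[C@@H:3](Cl)[C:4](=O)[O:6]1`. As drawn, from left to right, this step is a [2+2] cycloaddition of a ketene with a carbonyl compound to a beta-lactone. The new bonds are C3-C2 and C4-O6, and C3-C4 and C2-O6 each drop to a single bond. The drawn product has a four-membered ring.

The forecaster reasoned that the chlorine on C3 would make the ketene more reactive than the parent ketene. It expected the ester group to do the same for the carbonyl partner. The forecaster thought that bending the linear ketene and the orthogonal approach would still have to be paid for. It concluded that the barrier should lie below that of a neutral ketene and aldehyde. On the energy of the whole step, the forecaster reasoned that consuming the ketene would be strongly favourable. It expected the four-membered ring to take back some of that gain, and it expected a clear net release of energy.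

For the energies, barriers are counted from the separated molecules; unless something else is named they are given in electronic energy, in the gas phase, at ωB97M-V/def2-TZVP//B3LYP-D3(BJ)/def2-SVP. The calculation places the saddle point at a 16.7 kcal/mol barrier in electronic energy above the separated molecules at ωB97M-V/def2-TZVP//B3LYP-D3(BJ)/def2-SVP in the gas phase. The blind forecast of 23.0 kcal/mol for the barrier in electronic energy above the separated molecules at ωB97M-V/def2-TZVP//B3LYP-D3(BJ)/def2-SVP in the gas phase lies 6.3 kcal/mol over the calculated value.

The same saddle point can be quoted in other kinds of energy, and each one gives its own figure. The first correction to the bare value leads to an 18.3 kcal/mol barrier in electronic energy with zero-point energy above the separated molecules at ωB97M-V/def2-TZVP//B3LYP-D3(BJ)/def2-SVP in the gas phase. The next rung brings a 17.6 kcal/mol barrier in enthalpy above the separated molecules at ωB97M-V/def2-TZVP//B3LYP-D3(BJ)/def2-SVP in the gas phase. One rung further stands a 30.7 kcal/mol barrier in free energy (harmonic, 1 atm) above the separated molecules at ωB97M-V/def2-TZVP//B3LYP-D3(BJ)/def2-SVP in the gas phase. Reworking the low modes yields a 31.4 kcal/mol barrier in free energy (low modes after Grimme, 1 atm) above the separated molecules at ωB97M-V/def2-TZVP//B3LYP-D3(BJ)/def2-SVP in the gas phase. A free energy for dissolved species refers to a standard state of unit molar concentration of each species. That convention gives a 28.8 kcal/mol barrier in free energy (harmonic, 1 M) above the separated molecules at ωB97M-V/def2-TZVP//B3LYP-D3(BJ)/def2-SVP in the gas phase and a 29.5 kcal/mol barrier in free energy (low modes after Grimme, 1 M) above the separated molecules at ωB97M-V/def2-TZVP//B3LYP-D3(BJ)/def2-SVP in the gas phase.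

The count has a second starting point as well. This second zero gives a 21.6 kcal/mol barrier in electronic energy above the complex of the two partners at ωB97M-V/def2-TZVP//B3LYP-D3(BJ)/def2-SVP in the gas phase. Beside it stands a 26.2 kcal/mol barrier in free energy (harmonic, 1 atm) above the complex of the two partners at ωB97M-V/def2-TZVP//B3LYP-D3(BJ)/def2-SVP in the gas phase.

The step ends in the four-membered ring of `COC(=O)[C@H]1OC(=O)[C@@H]1Cl`. Its energy balance comes to a reaction energy of -35.4 kcal/mol in electronic energy between the minima at the two ends of the path at ωB97M-V/def2-TZVP//B3LYP-D3(BJ)/def2-SVP in the gas phase. The other reference gives a reaction energy of -40.4 kcal/mol in electronic energy between the separate, relaxed molecules of the two sides at ωB97M-V/def2-TZVP//B3LYP-D3(BJ)/def2-SVP in the gas phase. The blind forecast of -24.0 kcal/mol for the reaction energy in electronic energy between the separate, relaxed molecules of the two sides at ωB97M-V/def2-TZVP//B3LYP-D3(BJ)/def2-SVP in the gas phase lies 16.4 kcal/mol over the calculated value.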